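`C/[C:4]([C:5](N)=[CH2:6])=[CH:7]\O`

Both members are dienes built from C4, C5, C6 and C7, and both close to a ring of four atoms. The hydroxy member reacts as `C/[C:4]([C:5](N)=[CH2:6])=[CH:7]\O>>C[C:4]1=[C:5](N)[CH2:6][CH:7]1O` and the methyl member as `C/[CH:7]=[C:4](\C)[C:5](N)=[CH2:6]>>C[CH:7]1[CH2:6][C:5](N)=[C:4]1C`. C5 bears an amino group and C4 a methyl group in each. C6 is an unsubstituted methylene end.

Where does the one change sit? It sits on C7, which carries either a hydroxy group or a methyl group. C7 is an atom that takes part in bond making: C7-C6 forms and turns C7 into a saturated ring carbon. C5-C6 drops to a single bond, C5-C4 rises to a double bond, and C4-C7 drops to a single bond.

What would one expect from the structures alone? The forecaster reasoned that the oxygen lone pair of the hydroxy group is conjugated into the diene. It reasoned that this delocalization would be given up once C7 turns tetrahedral. The methyl group was thought to give up much less on closure. The forecaster concluded that the hydroxy reactant would start from a deeper well relative to its product, and that its transition state should be pushed up. At the transition state the forecaster expected no penalty for an outward-turning hydroxy group, but it expected no gain either.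

How high are the two barriers? As a convention, what follows is electronic energy at ωB97M-V/def2-TZVP on geometries from B3LYP-D3(BJ)/def2-SVP in the gas phase wherever nothing else is named, with each barrier counted from the minimum at the reactant end of the path. On which member closes over which barrier: the blind forecast that the methyl member would have the lower barrier does not hold: the barrier in electronic energy above the minimum at the reactant end of the path at ωB97M-V/def2-TZVP//B3LYP-D3(BJ)/def2-SVP in the gas phase for the hydroxy member, 32.9 kcal/mol, is lower than that for the methyl member, 38.9 kcal/mol. The calculation gives the difference directly: the barrier in electronic energy above the minimum at the reactant end of the path at ωB97M-V/def2-TZVP//B3LYP-D3(BJ)/def2-SVP in the gas phase of the hydroxy member lies 6.0 kcal/mol below that of the methyl member. On the size of the gap: the blind forecast of 2.0 kcal/mol for the gap by which the methyl member would lie below the other, both barriers taken in electronic energy above the minimum at the reactant end of the path at ωB97M-V/def2-TZVP//B3LYP-D3(BJ)/def2-SVP in the gas phase, came out 8.0 kcal/mol too large.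

Where does each closure end? By the calculation, the reaction energy in electronic energy between the minima at the two ends of the path at ωB97M-V/def2-TZVP//B3LYP-D3(BJ)/def2-SVP in the gas phase for the methyl member, 2.2 kcal/mol, and that for the hydroxy member, 2.9 kcal/mol, are about the same.

Next comes the bond at the changed carbon. By the calculation, C7-C6 at the transition state of the methyl member, 2.17 Å, and that bond at the transition state of the hydroxy member, 2.17 Å, are about the same. For what follows, bond orders are Wiberg bond orders in the IAO basis, at B3LYP-D3(BJ)/def2-SVP. In the one case C7-C6 has covered 53% of the way to its product bond order at the transition state of the hydroxy member, and in the other C7-C6 has covered 58% of the way to its product bond order at the transition state of the methyl member. As for the place of the saddle point on the path, the transition state is central in both members.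

The geometry's own level remains. There the calculation gives a barrier of 31.5 kcal/mol in electronic energy above the minimum at the reactant end of the path at B3LYP-D3(BJ)/def2-SVP in the gas phase for the hydroxy member. It gives a barrier of 37.4 kcal/mol in electronic energy above the minimum at the reactant end of the path at B3LYP-D3(BJ)/def2-SVP in the gas phase for the methyl member.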